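`C[CH2:6][OH:1].COC[C:2](C(F)F)=[O:3]>>C[CH:6]=[O:1].COC[C@@H:2](C(F)F)[OH:3]`

`C[CH2:6][OH:1].COC[C:2](COC)=[O:3]>>C[CH:6]=[O:1].COC[CH:2](COC)[OH:3]`

Each of the two reactions drawn here, read from left to right, is an uncatalysed transfer of two hydrogens from an alcohol to a carbonyl group.

Both reactions start from the same alcohol, ethanol, and it does the same job in each. Its carbon C6 carries the oxygen O1 and the hydrogen H6, and O1 carries the hydrogen H1. The other molecule in each case is a ketone, with the carbonyl carbon C2 double-bonded to the oxygen O3, and one arm on C2 is a methoxymethyl group in both. Two bonds form: H6-C2 and H1-O3. Two bonds break: H6-C6 and O1-H1. C6-O1 rises to a double bond, and C2-O3 drops to a single bond. One group is changed, the second arm on C2. In the difluoromethyl member it is a carbon bearing two fluorines and one hydrogen. In the methoxymethyl member it is a second methoxymethyl group, and that ketone has two identical arms. In each member the changed group is bonded directly to C2, an atom that takes on a new bond, and its own atoms are not among those that react. Ethanol ends as acetaldehyde in both reactions. The ketone ends as a secondary alcohol, with C2 carrying the former H6 and the hydroxyl oxygen O3 carrying the former H1.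

Which barrier is the lower is said only for gaps over 1.0 kcal/mol; the level B3LYP-D3(BJ)/def2-SVP and the gas phase hold for every barrier here; each structure is optimised at B3LYP-D3(BJ)/def2-SVP, and the harmonic frequencies are computed on it at the same level; a barrier means, for both members, the height above the separated molecules; for the free energies every molecule counts as an ideal gas at 1 atm and 298.15 K; two freely moving molecules have become one body at the saddle point, which trades translation and rotation for vibration, and the free energy counts this trade where the electronic energy does not.

In electronic energy the calculation gives 15.4 kcal/mol for the difluoromethyl member and 17.5 kcal/mol for the methoxymethyl member; the gap is 2.1 kcal/mol, and the lower barrier is the difluoromethyl member's.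

The difluoromethyl member's barrier stands at 25.0 kcal/mol and the methoxymethyl member's at 27.5 kcal/mol in free energy; the difluoromethyl member's is the lower by 2.5 kcal/mol.

With the change of the kind of energy the difluoromethyl member's barrier moves by +9.6 kcal/mol and the methoxymethyl member's by +10.0 kcal/mol; with its sign, as the methoxymethyl member's barrier less the difluoromethyl member's, the gap reads +2.1 kcal/mol and then +2.5 kcal/mol: a move of 0.4 kcal/mol.

Over 250 counted pairs, made of 226 reactions of this class, the sizes of the moves have these medians: 9.8 kcal/mol for a barrier, 0.5 kcal/mol for a gap; for eight of ten gaps the move is 0.9 kcal/mol or less; the order that is called in electronic energy, in 136 pairs, stands in free energy in 110, is turned round in none and is too close to call in 26; this pair is one of those counted.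

For a further pair of this class, the gap in free energy is usually found within 0.9 kcal/mol of the gap in electronic energy; the barriers themselves move at least twice as far: 9.8 kcal/mol in the median against 0.5 kcal/mol; what is counted is how the change of the kind of energy carries through a pair, not the error of the harmonic treatment.

Here the gap moves by 0.4 kcal/mol and so lies within the 0.9 kcal/mol that eight of ten keep; and the order stands: the lower barrier is the difluoromethyl member's in electronic energy and in free energy.

How often such an estimate holds was counted on some computed cases of the class; for further cases it may hold less often.

On the same geometries the more reliable ωB97M-V/def2-TZVP gives electronic barriers of 25.1 kcal/mol for the difluoromethyl member and 26.9 kcal/mol for the methoxymethyl member.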